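What the forecaster could see was the pair of drawn structures, the list of bonds that change, and the level and medium; what it could not see was any energy, length or bond order from the calculation. The reactant `C[C@@H:7]1[C@@H:3]2[CH:1]=CC[C@@H:6]21` is a cyclopentene fused to a cyclopropane, and the three-membered ring consists of C3, C6 and C7, with a methyl group on C7. The product `C/[CH:7]=[CH:6]\CC=[C:1]=[CH2:3]` is an open chain. To get from one to the other, C7-C3 breaks and C6-C3 breaks, while H1 leaves C1 and arrives at C3. In the drawn product C1 is the central carbon of an allene, C3 is its terminal carbon, and C6 and C7 are joined by a double bond.

The forecaster reasoned that many bonds change at once and that only a loosening of the three-membered ring could start the process, so it expected the barrier to be high by its own scale. The forecaster argued that the methyl group on C7 should stabilise electron deficiency or radical character there as the ring opens. It therefore expected C7-C3 to be the more stretched of the two ring bonds at the saddle point. The forecaster thought that C6-C3 should stay behind and be stretched only moderately, since C6 would remain tied into the chain that leads to C1. The forecaster pictured the hydrogen shift as roughly midway at those ring-bond lengths and assumed nearly balanced energetics, so it expected a central transition state.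

The geometry comes before the energy. In the optimised starting structure the two ring bonds appear as C7-C3 at 1.52 Å at the reactant end of the path and C6-C3 at 1.53 Å. At the saddle point the calculation places C7-C3 at 3.33 Å at the transition state. The forecast of 2.30 Å for C7-C3 was 1.03 Å too short. The other ring bond to the same carbon is found as C6-C3 at 3.34 Å. On this second distance, the forecast of 2.10 Å for C6-C3 was 1.24 Å too short. The migrating hydrogen is a separate matter: C1-H1 at the transition state, 1.19 Å, is shorter than C3-H1, 1.54 Å.

Lengths alone do not say how much bonding remains, and for that a convention is needed: by bond order is meant the Wiberg bond order in the IAO basis, by charge the IAO charge, at B3LYP-D3(BJ)/def2-SVP. For the ring bonds, the bond order of C7-C3 at the transition state, 0.01, and that of C6-C3, 0.01, are about the same. The two bonds to hydrogen appear as C1-H1 with a bond order of 0.64 at the transition state and C3-H1 with a bond order of 0.27. Expressed as progress, C7-C3 has covered 99% of the way to its product bond order, whereas C1-H1 has covered 33% of the way to its product bond order. As for the sequence, along the path C7-C3 changes before C1-H1, and along the path C6-C3 changes before C3-H1. The overall course is also characterised: the path runs in two stages through a single transition state, with no minimum between them. On average the four forming and breaking bonds stand at 65% of their change in bond order at the transition state. Regarding where the saddle point lies between the two ends, the blind forecast that the transition state would be central does not hold: this is a late transition state.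

There remains the question of how high the saddle point lies. For the energies, the level is M06-2X/def2-TZVP//B3LYP-D3(BJ)/def2-SVP in the gas phase and the energies are given in electronic energy, unless something else is named; a barrier is counted from the minimum at the reactant end of the path. The two ends of the path are separated by a reaction energy of 24.7 kcal/mol in electronic energy between the minima at the two ends of the path at M06-2X/def2-TZVP//B3LYP-D3(BJ)/def2-SVP in the gas phase. At this level the reaction is further uphill than the nearly balanced energetics that the forecaster assumed. The climb itself comes out as a 91.7 kcal/mol barrier in electronic energy above the minimum at the reactant end of the path at M06-2X/def2-TZVP//B3LYP-D3(BJ)/def2-SVP in the gas phase. The blind forecast of 50.0 kcal/mol for the barrier in electronic energy above the minimum at the reactant end of the path at M06-2X/def2-TZVP//B3LYP-D3(BJ)/def2-SVP in the gas phase was 41.7 kcal/mol too low.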